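Question: which bonds change in the step `O=[C:1]=[CH:5]Cl.C1CO[CH:2]=[CH:7]C1>>O=[C:1]1[C@@H:5](Cl)[C@@H:2]2OCCC[C@H:7]12`, what sits at its reacting atoms, and how high is its barrier in two kinds of calculation?

Answer: in the first molecule, `O=[C:1]=[CH:5]Cl`, a chlorine atom and a hydrogen sit on C5, which is joined by a double bond to C1. C1 bears no hydrogen and has its second double bond to the oxygen. The second molecule, `[CH:7]1=[CH:2]OCCC1`, is a cyclic enol ether, a six-membered ring of five carbon atoms and one oxygen atom. The ring oxygen sits on C2 and a ring methylene group sits on C7. Each of these two carbons bears one hydrogen, and the double bond of the ring joins them. The step drawn here, read from left to right, is a [2+2] cycloaddition of a ketene with an alkene to a cyclobutanone.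

Two bonds form. C5-C2 joins the chlorine-bearing carbon of the ketene to the oxygen-bearing carbon of the ring, and C1-C7 joins the carbonyl carbon of the ketene to the ring carbon that carries the methylene group. C5-C1 drops to a single bond, and C7-C2 drops to a single bond. The double bond from C1 to oxygen and the bond from C5 to chlorine stay as drawn.

The product holds a new ring of four carbon atoms, which shares one edge with the six-membered ring. In it, C1 is the ketone carbon, C5 bears chlorine and hydrogen, C2 bears the ring oxygen and hydrogen, and C7 bears the methylene group and hydrogen. C5, C2 and C7 are each drawn with a defined configuration.

Electronic energies in the gas phase, barriers from the separated molecules; both levels on geometries from B3LYP-D3(BJ)/def2-SVP. Between M06-2X/def2-TZVP and ωB97M-V/def2-TZVP this step's barrier moves by -0.2 kcal/mol: from 14.7 kcal/mol to 14.5 kcal/mol. The 87 steps of its class computed alike show +0.1 kcal/mol in the median for that change, eight of ten between -0.5 kcal/mol and +0.5 kcal/mol: this step lies inside that span. A small median move, +0.1 kcal/mol: what counts on a next step of this class computed alike is the allowance, 0.6 kcal/mol around the barrier at M06-2X/def2-TZVP with the median added: it held in eight of ten or more of these steps. For this step the sum is 14.8 kcal/mol and the barrier at ωB97M-V/def2-TZVP 14.5 kcal/mol: 0.3 kcal/mol apart, within the allowance; without the median added the miss is 0.2 kcal/mol; this step is itself among the 87 steps counted.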